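The groups at the reacting atoms can be read off the drawing of the step: `CC[C:7]#[N+:1][CH2-:5].C/[CH:9]=[CH:6]\OC(F)(F)F>>CC[C:7]1=[N:1][CH2:5][C@H:9](C)[C@@H:6]1OC(F)(F)F`. The step drawn here, read from left to right, is a 1,3-dipolar cycloaddition of a nitrile ylide to an alkene. The left side holds two molecules. In the nitrile ylide, C7 carries an ethyl group and is triple-bonded to N1, which bears a formal positive charge; N1 is bonded to C5, a methylene end with a formal negative charge. In the alkene, C9 carries a methyl group and C6 a trifluoromethoxy group, attached through its oxygen, and each of these two carbons has one hydrogen. The methyl group and that oxygen stand cis across the double bond as drawn. The right side holds a single molecule with a five-membered ring containing one nitrogen atom. Two bonds are new on the product side: C7-C6 forms and C5-C9 forms. The C6-C9 double bond drops to a single bond. No pair of atoms is fully parted on the way across the arrow, and what disappears is one bond of the carbon-nitrogen triple bond, drawn as a double bond in the ring, along with the two formal charges. The oxygen-bearing C6 is now attached to the ethyl-bearing C7, and the methyl-bearing C9 to the methylene carbon C5. Both C6 and C9 are stereocentres in the product, each drawn with a defined configuration. Both reaction energies are differences between the separate, relaxed molecules of the two sides, product side less reactant side; throughout this class two molecules become one; energies, geometries and harmonic frequencies alike come from B3LYP-D3(BJ)/def2-SVP, gas phase; each species counts as an ideal gas at 1 atm, 298.15 K. This step has an electronic reaction energy of -71.4 kcal/mol; in free energy it stands at -51.1 kcal/mol: a correction of +20.3 kcal/mol. The entropy term alone comes to +15.9 kcal/mol: the product is one molecule where two moved and turned freely, and that motion is now vibration; beside the entropy term stands +4.4 kcal/mol of zero-point energy and thermal enthalpy. Leaving the class aside and counting all 22,021 computed steps in which two molecules become one, none larger than 28 non-hydrogen atoms, the correction has a median of +18.1 kcal/mol, and four in five lie between +16.1 kcal/mol and +19.7 kcal/mol; for a step whose class is not counted, that gives: electronic reaction energy plus 18.1 kcal/mol, margin 2.0 kcal/mol. The margin is too narrow for some kinds of joining, though, whose correction is only about 15 kcal/mol. Among 262 counted steps of this class the median correction is +19.4 kcal/mol; +18.3 kcal/mol to +20.3 kcal/mol holds four in five; this step lies at the upper end of that range. For a further step of the class: add 19.4 kcal/mol to its electronic reaction energy to obtain the one in free energy; margin 1.1 kcal/mol, as far as that range reaches from the median; the margins told here describe the correction's spread, not the reaction energy's accuracy. For this step the count of molecules alone leads to -53.3 kcal/mol, the calculation to -51.1 kcal/mol: a gap of 2.2 kcal/mol, outside the count's margin of 2.0 kcal/mol. The class's rule yields -71.4 kcal/mol plus 19.4 kcal/mol, that is -52.0 kcal/mol, and leaves 0.9 kcal/mol to the computed -51.1 kcal/mol: inside the class's margin of 1.1 kcal/mol; here the class's rule comes nearer.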